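I start with the drawing. My starting structure is `c1ccc([C:2](=[CH2:7])/[CH:8]=[CH:10]\[CH:5]=[CH:1]/[CH3:4])nc1`. The methyl carbon C4 sits on C1. C1 is double-bonded to C5, C5 is joined to C10, C10 is double-bonded to C8, and C8 is joined to C2. C2 carries two groups: the methylene end C7 and a pyridine ring, bound through the ring carbon next to nitrogen. So H4 on the methyl group has two carbons to go to.

I take the first fork. It is `C=C(c1ccccn1)/[CH:8]=[CH:10]\[CH:5]=[CH:1]/[CH3:4]>>C=C(c1ccccn1)[CH2:8]/[CH:10]=[CH:5]\[CH:1]=[CH2:4]`, the one-five hydrogen shift to Z-alkene. Here H4-C8 forms and H4-C4 breaks. C4-C1 and C5-C10 rise to double bonds. C1-C5 and C10-C8 drop to single bonds. C8 ends up as a saturated carbon.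

I take the second fork. It is `c1ccc([C:2](=[CH2:7])/[CH:8]=[CH:10]\[CH:5]=[CH:1]/[CH3:4])nc1>>c1ccc(/[C:2]([CH3:7])=[CH:8]/[CH:10]=[CH:5]\[CH:1]=[CH2:4])nc1`, the one-seven hydrogen shift to EZ-alkenes. Here H4-C7 forms and H4-C4 breaks. C4-C1 and C5-C10 again rise to double bonds, and C8-C2 rises to a double bond too. C1-C5, C10-C8 and C2-C7 drop to single bonds. The bond that breaks is shared. The landing site differs.

What would one expect from these structures? The forecaster reasoned that the longer array would spread the moving hydrogen and the electrons more widely. It argued that a linear transfer would be less forced on the way to C7. The forecaster expected that the shift to C8 would break conjugation. It reasoned that the shift to C7 would leave a conjugated triene carrying the pyridine ring. The transition state toward C7 should already feel that stabilization. The forecaster thought that the pyridine ring would help more beside the receiving carbon C7 than at a distance from C8, but it was mistaken about that distance: the ring sits on C2, which is bonded to both C7 and C8. The forecaster judged that the one-seven shift would have the lower barrier, and it guessed a size for the gap.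

For the energies, here the level is ωB97M-V/def2-TZVP//B3LYP-D3(BJ)/def2-SVP in the gas phase, energies are told in electronic energy and a barrier is measured from the reactant at its lowest located minimum, save where something else is named. On the two barriers, the blind forecast that the one-seven hydrogen shift to EZ-alkenes path would have the lower barrier holds: the barrier in electronic energy above the reactant at its lowest located minimum at ωB97M-V/def2-TZVP//B3LYP-D3(BJ)/def2-SVP in the gas phase on the one-five hydrogen shift to Z-alkene path, 39.5 kcal/mol, is higher than that on the one-seven hydrogen shift to EZ-alkenes path, 24.7 kcal/mol. The blind forecast of 8.0 kcal/mol for the gap by which the one-seven hydrogen shift to EZ-alkenes path would lie below the other, both barriers taken in electronic energy above the reactant at its lowest located minimum at ωB97M-V/def2-TZVP//B3LYP-D3(BJ)/def2-SVP in the gas phase, came out 6.8 kcal/mol too small.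

The gap itself comes next. The barrier in electronic energy above the reactant at its lowest located minimum at ωB97M-V/def2-TZVP//B3LYP-D3(BJ)/def2-SVP in the gas phase of the one-seven hydrogen shift to EZ-alkenes path lies 14.8 kcal/mol below that of the one-five hydrogen shift to Z-alkene path. In the calculation, the one-seven hydrogen shift to EZ-alkenes path is favoured over the one-five hydrogen shift to Z-alkene path, of the paths computed. For comparison, the barrier in electronic energy above the reactant at its lowest located minimum at B3LYP-D3(BJ)/def2-SVP in the gas phase on the one-seven hydrogen shift to EZ-alkenes path, 17.2 kcal/mol, is lower than that on the one-five hydrogen shift to Z-alkene path, 36.8 kcal/mol.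

I look at the end points now. The reaction energy in electronic energy between the reactant and the product, each at its lowest located minimum at ωB97M-V/def2-TZVP//B3LYP-D3(BJ)/def2-SVP in the gas phase on the one-seven hydrogen shift to EZ-alkenes path, -4.2 kcal/mol, is lower than that on the one-five hydrogen shift to Z-alkene path, 0.5 kcal/mol.

Now I go to the saddle points. By bond order is meant the Wiberg bond order in the IAO basis, at B3LYP-D3(BJ)/def2-SVP. The one-five saddle point shows lengths of 1.46 Å for H4-C8 and 1.43 Å for H4-C4 at the transition state of the one-five hydrogen shift to Z-alkene path. H4-C8 has made 47% of its change in bond order, and H4-C4 has made 51% of its change in bond order. H4-C4 and H4-C8 are about equally far along at the transition state of the one-five hydrogen shift to Z-alkene path.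

I turn to the one-seven path. Its saddle point has lengths of 1.36 Å for H4-C7 and 1.36 Å for H4-C4 at the transition state of the one-seven hydrogen shift to EZ-alkenes path. H4-C7 has made 48% of its change in bond order, and H4-C4 has made 51% of its change in bond order. H4-C4 and H4-C7 are about equally far along at the transition state of the one-seven hydrogen shift to EZ-alkenes path. Across the pair, the transition state is central in both paths.

One bond is common to both paths, so I set it side by side. The share of its change in bond order that H4-C4 has made at the transition state of the one-five hydrogen shift to Z-alkene path, 51%, and that at the transition state of the one-seven hydrogen shift to EZ-alkenes path, 51%, are about the same. H4-C4 at the transition state of the one-five hydrogen shift to Z-alkene path, 1.43 Å, is longer than that bond at the transition state of the one-seven hydrogen shift to EZ-alkenes path, 1.36 Å.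

Does the barrier go with the H4-C4 distance at the transition state?

In this pair the lower barrier in electronic energy above the reactant at its lowest located minimum at ωB97M-V/def2-TZVP//B3LYP-D3(BJ)/def2-SVP in the gas phase goes with the shorter H4-C4 distance at the transition state.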